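Look at the drawings first. The vinyl member is `C=C/[CH:8]=[N+:2](\C)[CH2-:6].CC(C)[C:1]#[CH:5]>>C=C[C@H:8]1[N:2](C)[CH2:6][CH:5]=[C:1]1C(C)C` and the acetyl member is `CC(=O)/[CH:8]=[N+:2](\C)[CH2-:6].CC(C)[C:1]#[CH:5]>>CC(=O)[C@H:8]1[N:2](C)[CH2:6][CH:5]=[C:1]1C(C)C`. The one thing that differs is the group on C8, and C8 itself gains a bond: the change sits directly on a reacting atom. N2 carries a methyl group and stands between C8 and C6, and C6 is an unsubstituted methylene end. The partner is the same in both: C1 bears the isopropyl group and C5 is the terminal carbon. C8-C1 forms and C6-C5 forms, and the product ring holds the five atoms C8, N2, C6, C5 and C1.

From the structures alone the forecaster reasoned that the occupied orbital of the ylide meeting the empty orbital of the alkyne would govern the step. It reasoned that an acetyl group would pull electron density out of the ylide and weaken this interaction. The forecaster thought a vinyl group would extend conjugation and raise the occupied orbital somewhat. It expected the partly formed bond at C8 to be stabilised by delocalisation into the vinyl group. The forecaster expected the conjugation of the acetyl group in the starting ylide to be partly given up as C8 pyramidalised, and that loss would add to the barrier. The forecaster concluded that the vinyl member would have the lower barrier, and it guessed a figure for the gap.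

Here the level is ωB97M-V/def2-TZVP//B3LYP-D3(BJ)/def2-SVP in the gas phase, energies are told in electronic energy and a barrier is measured from the separated molecules, save where something else is named. The blind forecast that the vinyl member would have the lower barrier holds: the barrier in electronic energy above the separated molecules at ωB97M-V/def2-TZVP//B3LYP-D3(BJ)/def2-SVP in the gas phase for the vinyl member, 0.2 kcal/mol, is lower than that for the acetyl member, 5.0 kcal/mol. On the size of the gap, the blind forecast of 3.0 kcal/mol for the gap by which the vinyl member would lie below the other, both barriers taken in electronic energy above the separated molecules at ωB97M-V/def2-TZVP//B3LYP-D3(BJ)/def2-SVP in the gas phase, came out 1.8 kcal/mol too small, which counts as a hit. One line to remember: the barrier in electronic energy above the separated molecules at ωB97M-V/def2-TZVP//B3LYP-D3(BJ)/def2-SVP in the gas phase of the vinyl member lies 4.8 kcal/mol below that of the acetyl member.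

Now the two saddle points, bond by bond. The bond orders are of Wiberg's kind, in the IAO basis, at B3LYP-D3(BJ)/def2-SVP. The group stands on C8. The bond to ask about next is C8-C1. The two members are about the same in the C8-C1 distance and the share of its change in bond order that C8-C1 has made, all at the transition state. The other new bond sits at C6, with N2 between that atom and the group. Here the members part: C6-C5 at the transition state of the acetyl member, 2.24 Å, is shorter than that bond at the transition state of the vinyl member, 2.35 Å, and the share of its change in bond order that C6-C5 has made at the transition state of the vinyl member, 24%, is smaller than that at the transition state of the acetyl member, 30%.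

Now compare the two forming distances inside each member. C6-C5 at the transition state of the vinyl member, 2.35 Å, is shorter than C8-C1, 2.62 Å. C6-C5 at the transition state of the acetyl member, 2.24 Å, is shorter than C8-C1, 2.59 Å. As for the position on the path, the transition state is early in both members. The acetyl transition state is s-cis: the carbonyl group on C8 has its oxygen on the same side of its bond to C8 as the double bond C8-N2.

Where does the step end? The reaction energy in electronic energy between the separate, relaxed molecules of the two sides at ωB97M-V/def2-TZVP//B3LYP-D3(BJ)/def2-SVP in the gas phase for the vinyl member, -83.5 kcal/mol, is lower than that for the acetyl member, -75.8 kcal/mol. One more pair of barriers belongs in these notes: the barrier in electronic energy above the separated molecules at B3LYP-D3(BJ)/def2-SVP in the gas phase for the acetyl member, 1.2 kcal/mol, is higher than that for the vinyl member, -2.2 kcal/mol.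

Does the C6-C5 distance at the transition state go along with the barrier in this pair?

In this pair the lower barrier in electronic energy above the separated molecules at ωB97M-V/def2-TZVP//B3LYP-D3(BJ)/def2-SVP in the gas phase goes with the longer C6-C5 distance at the transition state.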